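`[C-:7]#[O+:5].C/C=[C:6](\N)[NH:2]O`

The bonds to make and break lie among C6, C7, N2 and O5 in `[C-:7]#[O+:5].C/C=[C:6](\N)[NH:2]O>>C/C=[C:6](\N)[C:7](=[O:5])[NH:2]O`. A carbon-carbon bond forms, a carbon-nitrogen bond forms, a carbon-nitrogen bond breaks and a carbon-oxygen triple bond becomes a double bond: this step and the other members of its class, steps that start from two molecules, taken from a public data set and computed anew, share this pattern of bonds. For the class it counts which bonds change and which of them share an atom, nothing else in the molecules; no member has more than 10 non-hydrogen atoms. One molecule is carbon monoxide: C7 carries the formal negative charge, O5 carries the formal positive charge, and a triple bond joins them. The other molecule is an open chain built on a carbon-carbon double bond. C6 is one end of that double bond, and the other end bears a methyl group and a hydrogen. C6 also carries an amino group and N2, and N2 in turn carries one hydrogen and a hydroxyl group. The N2-C6 bond breaks, and C7 is put in its place. C7-C6 forms and N2-C7 forms in the same step, while C7-O5 drops to a double bond. At the saddle point C6, C7 and N2 form a three-membered ring, and O5 lies outside it. The new unit in the product is a neutral amide: C7 bears O5 as a carbonyl oxygen, and its other two bonds go to C6 and N2. Measured from the separated molecules, the two barriers share one level, B3LYP-D3(BJ)/def2-SVP, which also gave geometries and harmonic frequencies; each gas counts as ideal, 1 atm, 298.15 K; in this class two molecules meet at the saddle point. To the electronic barrier are added the changes in zero-point energy and thermal enthalpy and the entropy term, which is minus the temperature times the change in entropy. In free energy the barrier of this step reads 68.3 kcal/mol, in electronic energy 57.3 kcal/mol: they differ by the correction, +11.0 kcal/mol. Taken alone the entropy term amounts to +12.0 kcal/mol; joining two freely moving molecules into one unit at the saddle point trades translation and rotation for vibration. In the 66 steps counted for this class the median correction is +10.5 kcal/mol, four in five from +9.5 kcal/mol to +11.4 kcal/mol; this step's correction lies inside that range. To estimate a further step of this class, add 10.5 kcal/mol to its electronic barrier and expect to be within 1.0 kcal/mol, as for at least four in five counted steps. Tried on this step: 57.3 kcal/mol and 10.5 kcal/mol add up to 67.8 kcal/mol; the calculation gives 68.3 kcal/mol: 0.5 kcal/mol off, inside the margin. This step's electronic barrier is better taken from ωB97M-V/def2-TZVP, which on the same geometries gives 68.8 kcal/mol.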